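`N[C:2](=[O:8])[C:7](O)=[C:5](O)O`

Which bonds have to be made and broken among C2, C5, C7 and O8? Here is the reaction: `N[C:2](=[O:8])[C:7](O)=[C:5](O)O>>N[C:2]1=[C:7](O)[C:5](O)(O)[O:8]1`. This step is classed by the bonds that change in it: a carbon-oxygen bond forms, a carbon-carbon single bond becomes a double bond, a carbon-carbon double bond becomes a single bond and a carbon-oxygen double bond becomes a single bond; the other members are steps that start from one molecule, taken from a public data set and computed anew, that share this pattern. Membership goes by the changing bonds and by which of them share an atom, not by what else the molecule bears; the largest member has 8 non-hydrogen atoms. Start with the reactant, a single open-chain molecule. C2 is an amide carbon: it bears the amino group, carries O8 as its carbonyl oxygen and is joined to C7 by a single bond. C7 bears a hydroxyl group and stands in a double bond to C5, and C5 bears two hydroxyl groups. What has to be made? C5-O8 forms, the one new link between atoms that are apart in the reactant. And what has to be broken? No atom pair comes apart: what goes is one bond out of each of two double bonds. C5-C7 drops to a single bond, and C2-O8 drops to a single bond. C7-C2 rises to a double bond. What do you have in the product? It has a new ring through C2, C7, C5 and O8. C2 bears the amino group and O8, C7 a hydroxyl group, and C5 two hydroxyl groups and O8. The two barriers are taken from the minimum at the reactant end of the path; one level serves throughout, B3LYP-D3(BJ)/def2-SVP in the gas phase, for geometries and harmonic frequencies too; in this class one molecule passes through the saddle point. No vibration is ever at rest; what all of them keep at absolute zero is the zero-point energy, and its change enters the barrier. A correction of -0.2 kcal/mol leads from this step's barrier of 59.3 kcal/mol in electronic energy to 59.1 kcal/mol with zero-point energy. Four in five of 108 counted steps of the class show a correction from -1.6 kcal/mol to -0.3 kcal/mol, median -0.9 kcal/mol; this step's correction lies over that range. To estimate a further step of this class, take 0.9 kcal/mol off its electronic barrier and expect to be within 0.7 kcal/mol, as for at least four in five counted steps. Tried on this step: 59.3 kcal/mol with 0.9 kcal/mol taken off comes to 58.4 kcal/mol; the calculation gives 59.1 kcal/mol: 0.7 kcal/mol off, inside the margin; the margin is the greater distance from the median to an end of the range, so a step past the end nearer the median may still fall inside it.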